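The drawn step shows which groups sit on the reacting atoms: `C1(C[N:6](CCCC=1)CCC[CH2:8][Br:5])c1nccnc1OCCCCCC>>C(CCCCC)Oc1nccnc1C1C[N+:6]2(CCCC=1)CCC[CH2:8]2.[Br-:5]`. N6 has three carbon neighbours: two in its ring and the head of a four-carbon arm. One of the ring neighbours is a methylene next to the ring double bond. C8 is the terminal carbon of that arm, a methylene end carrying Br5. The ring around the nitrogen has seven atoms, and its double bond carries a pyrazine ring with a hexyloxy group.

The step is a displacement of bromide by an amine of the same chain, which closes a ring.

Two changes are needed: N6-C8 forms and C8-Br5 breaks. The new ring has five atoms. The nitrogen in the product bears four carbon neighbours and a positive formal charge, and bromide leaves as a separate anion.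

The forecaster reasoned that only the attraction between the two charges would steady the growing charge. From the structures one would expect a strongly polar and fairly late transition state. Such a structure should show the carbon-bromine bond strongly stretched and the new nitrogen-carbon bond well developed. The forecaster thought that bromide would have to leave largely unassisted, and that this would push the barrier up. The forecaster argued that a tertiary amine attacking an open primary carbon on its own tether should bring the barrier down. The forecaster also reasoned that the short tether could not reach a perfectly straight line of nitrogen, carbon and bromine, and that this would add to the barrier.

Now the structures themselves. The reactant shows a C8-Br5 distance of 1.95 Å at the reactant end of the path. The product has N6-C8 of length 1.51 Å at the product end. The optimised transition state has 2.04 Å for N6-C8 and 2.49 Å for C8-Br5 at the transition state. On the new bond, the guess of 2.05 Å for N6-C8 is 0.01 Å longer than the calculated value. The forecast of 2.50 Å for C8-Br5 is 0.01 Å longer than the calculated value.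

How much bonding do those distances carry? Bond orders are Wiberg's, computed with GFN2-xTB. The transition state carries N6-C8 with a bond order of 0.33 at the saddle point and C8-Br5 with a bond order of 0.55.

What remains is the cost of the step. The origin of energies and coordinates is a neural network potential, OrbMol v2. Gas-phase free energy (298 K, 1 atm, Grimme's treatment of low modes) is meant, counted from the minimum at the start of the path, unless said otherwise. The climb comes out as a barrier of 21.4 kcal/mol. The blind forecast of 24.0 kcal/mol for the barrier lies 2.6 kcal/mol over the calculated value. For the whole step the computation finds a reaction energy of -4.2 kcal/mol from start to end of the path, the products lying together as an ion pair. The path was traced from one initial conformer. The potential aims to copy ωB97M-V in def2-TZVPD.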